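The drawn step is `c1n[cH:5][n:3][n:7][cH:6]1.c1cncc(C[C:9]#[CH:2])c1>>c1cncc(C[c:9]2[cH:5]nc[cH:6][cH:2]2)c1.[N:7]#[N:3]`. C2 is the alkyne end and carries a hydrogen; C9, its neighbour, carries the methylene group that links it to the pyridine ring. In the six-membered ring of the other molecule, C5 and C6 each carry a hydrogen. C5 stands between N3 and the ring's third nitrogen, and C6 stands between N7 and a ring carbon that bears a hydrogen. N3 and N7 are bonded to each other. Partner A is `c1[cH:6][n:7][n:3][cH:5]n1`, which bears N3, C5, C6 and N7, and partner B is `[CH:2]#[C:9]Cc1cccnc1`, which bears C2 and C9.

The step drawn here, read from left to right, is a Diels-Alder reaction of a triazine or pyridazine with an alkyne in which dinitrogen leaves in the same kinetic step. From the saddle point the path followed at this level leads down to the aromatic ring and dinitrogen; at the bicyclic adduct's geometry, far below the saddle point, it crosses a nearly flat shelf, falling only a little, without stopping at a minimum: on this path cycloaddition and loss of dinitrogen are one step.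

Which bonds have to change? C6-C2 and C5-C9 form, and the new six-membered ring closes through them. C6-N7 and N3-C5 break, and N7 and N3 leave as dinitrogen. The two alkyne carbons differ in what they carry, and C5 and C6 differ in their neighbours. Do the two new bonds grow evenly? Have the two ring bonds already stretched at the saddle point?

The optimised saddle point, with a single imaginary frequency of 500i cm-1, has lengths of 2.12 Å for C6-C2 and 2.22 Å for C5-C9 and 1.38 Å for C6-N7 and 1.38 Å for N3-C5 at the transition state. For comparison, the two ring bonds begin with C6-N7 at 1.33 Å at the reactant end of the path and N3-C5 at 1.33 Å.

How far has each bond come? The charges are IAO charges and the bond orders are of Wiberg's kind, in the IAO basis, at B3LYP-D3(BJ)/def2-SVP. Of the new bonds, C6-C2 has covered 26% of the way to its product bond order at the transition state, and C5-C9 has covered 23% of the way to its product bond order. Of the bonds that break, C6-N7 has covered 16% of the way to its product bond order, and N3-C5 has covered 15% of the way to its product bond order. As for the sequence, along the path C6-C2 and C5-C9 change together, and along the path C6-N7 and N3-C5 change together. Between the two pairs, along the path C6-N7 lags behind C6-C2. The path runs in two stages through a single transition state, with no minimum between them. This is an early transition state, and on average the four forming and breaking bonds stand at 20% of their change in bond order at the transition state.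

Which partner gives electrons? At the saddle point, partner B has given up 0.06 e of charge at the transition state, and partner A has taken up 0.06 e of charge at the transition state. Among the frontier orbitals, the gap from the HOMO of partner A to the LUMO of partner B at B3LYP-D3(BJ)/def2-SVP, 5.8 eV, is larger than the gap from the HOMO of partner B to the LUMO of partner A at B3LYP-D3(BJ)/def2-SVP, 4.7 eV.

What does the climb cost? Unless something else is named, barriers are counted from the separated molecules and given in electronic energy, in the gas phase, at ωB97M-V/def2-TZVP//B3LYP-D3(BJ)/def2-SVP. The calculation gives a 22.8 kcal/mol barrier in electronic energy above the separated molecules at ωB97M-V/def2-TZVP//B3LYP-D3(BJ)/def2-SVP in the gas phase.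

What does bending each partner into shape cost, and what does their attraction return? The 21.8 kcal/mol of electronic energy to distort partner A, the 13.2 kcal/mol of electronic energy to distort partner B and the electronic interaction energy of -16.2 kcal/mol between them add up to the barrier of 18.8 kcal/mol in electronic energy above the separated molecules at B3LYP-D3(BJ)/def2-SVP in the gas phase.

Where does the step end? It ends at a reaction energy of -101.2 kcal/mol in electronic energy between the separate, relaxed molecules of the two sides at ωB97M-V/def2-TZVP//B3LYP-D3(BJ)/def2-SVP in the gas phase.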